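`N#[C:5][CH:1](O)[C-:9]=[NH2+:8]`

Made and broken here: C9-C5 forms and C1-C5 breaks in `N#[C:5][CH:1](O)[C-:9]=[NH2+:8]>>N#[C:5]/[C:9]([NH2:8])=[CH:1]/O`. A carbon-carbon bond forms, a carbon-carbon bond breaks, a carbon-carbon single bond becomes a double bond and a carbon-nitrogen double bond becomes a single bond: this step and the other members of its class, steps that start from one molecule, taken from a public data set and computed anew, share this pattern of bonds. For the class it counts which bonds change and which of them share an atom, nothing else in the molecule; no member has more than 10 non-hydrogen atoms.

The reactant is a small open chain of six non-hydrogen atoms, neutral overall but drawn with two formal charges on neighbouring atoms. C1 is a saturated carbon carrying one hydrogen, a hydroxyl group, the cyano group through C5, and C9. C9 has just two neighbours, C1 and N8, bears no hydrogen and carries the formal negative charge. N8 carries two hydrogens and the formal positive charge, and it is double-bonded to C9. The cyano group is the migrating unit: it leaves C1 and attaches to C9, a shift between neighbouring carbons. At the saddle point C5, C1 and C9 form a three-membered ring, with N8 outside it. The product is an open-chain alkene with both formal charges gone. C9-C1 is its new double bond and C9-N8 is now a single bond. C9 bears the cyano group and an amino group, C1 bears a hydrogen and the hydroxyl group, and the cyano and hydroxyl groups stand trans across the double bond.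

Electronic energies in the gas phase, barriers from the minimum at the reactant end of the path; both levels on geometries from B3LYP-D3(BJ)/def2-SVP. At M06-2X/def2-TZVP this step's barrier is 25.8 kcal/mol, at ωB97M-V/def2-TZVP 27.6 kcal/mol: a move by +1.8 kcal/mol. Of its class 137 steps are computed alike: for them that move has a median of +2.1 kcal/mol, and eight of ten lie between +1.2 kcal/mol and +2.8 kcal/mol: this step lies inside that span. In eight of ten or more of these steps the class's median, added to the barrier at M06-2X/def2-TZVP, gave the barrier at ωB97M-V/def2-TZVP to within 0.9 kcal/mol: on a next step of the class computed alike allow for that much. Two distances for this step: 1.8 kcal/mol between its barriers at M06-2X/def2-TZVP and at ωB97M-V/def2-TZVP as they stand, 0.3 kcal/mol once the median is added (27.9 kcal/mol): the latter is within the allowance. This step is one of the 137 steps counted.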